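The forecaster could see the two drawn reactants, the two drawn products, the bonds that change, and the method to be used. It could see no energy, no distance and no geometry of the saddle point.

The reaction is `[O:2]=[CH2:1].[H]/N=[CH:7]/[CH2:5][CH3:6]>>[CH2:6]=[CH2:5].[H]/N=[CH:7]/[O:2][CH3:1]`. One reactant is `[CH2:1]=[O:2]`, the other is `[H]/N=[CH:7]/[CH2:5][CH3:6]`, an imine whose carbon C7 carries an ethyl group made of C5 and C6. The products are `[CH2:6]=[CH2:5]` and `[H]/N=[CH:7]/[O:2][CH3:1]`. Set side by side, the drawings show what has to change. C7-O2 forms and C7-C5 breaks, so the imine carbon is bonded to oxygen in the product where it was bonded to carbon in the reactant. C1-H6 forms and H6-C6 breaks, so the hydrogen of the terminal methyl group sits on the former carbonyl carbon in the product. C5-C6 rises to a double bond, and C1-O2 drops to a single bond. The six reacting atoms H6, C6, C5, C7, O2 and C1 make a ring at the transition state.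

The forecaster reasoned that the costly part would be the shift of C7 between C5 and O2. It argued that a carbon centre should bridge two partners with poorer overlap than a hydrogen does, since it would have to be partly bonded to both at once. It thought that the nitrogen lone pair and the oxygen might ease this somewhat, but it expected the penalty of moving a carbon to remain. The forecaster judged the hydrogen transfer from C6 to C1 to be the ordinary part, and it expected H6 to be shared about equally between the two carbons. It reasoned that the bonds lost and the bonds won should roughly cancel in energy. From a near balance of the two sides the forecaster inferred a tall barrier, and it expected a saddle point where neither side's character would prevail, with C1-H6 and H6-C6 stretched to a like degree.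

Now the geometry. The saddle point shows lengths of 1.68 Å for C1-H6 and 1.45 Å for C7-O2 and 1.19 Å for H6-C6 and 2.00 Å for C7-C5 at the transition state. To say what these distances mean for the bonding a convention is needed: bond orders are Wiberg bond orders in the IAO basis and charges are IAO charges, at B3LYP-D3(BJ)/def2-SVP on the data set's geometries. For the shift of the imine carbon the calculation gives a bond order of 0.85 for C7-O2 at the transition state and a bond order of 0.46 for C7-C5. For the hydrogen it gives a bond order of 0.23 for C1-H6 and a bond order of 0.71 for H6-C6. On how far the two bonds at C7 have come: C7-O2 stands at 77% of its change in bond order, and C7-C5 stands at 55% of its change in bond order. On the two bonds at H6: C1-H6 stands at 25% of its change in bond order, and H6-C6 stands at 26% of its change in bond order. Over the whole ring, the four forming and breaking bonds have made 45% of their change in bond order on average. The two bonds that change their order inside the ring show a bond order of 1.22 for C5-C6 and a bond order of 1.28 for C1-O2.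

Next the energies, and the convention for them: what follows is electronic energy at B3LYP-D3/TZVP in the gas phase wherever nothing else is named, with each barrier counted from the separate reactants, each as the data set optimised it on its own. The energies are the RGD1 data set's own, at B3LYP-D3/TZVP; the set assigned the saddle point to this reaction with a trained classifier and reports no path followed from it at a DFT level; bond orders and charges are ours, at B3LYP-D3(BJ)/def2-SVP on the data set's geometries. For the forward reaction the calculation gives a barrier of 65.9 kcal/mol in electronic energy at B3LYP-D3/TZVP in the gas phase (above the separate reactants, each as the data set optimised it on its own). Between the two sides it gives a 5.3 kcal/mol reaction energy in electronic energy at B3LYP-D3/TZVP in the gas phase (between the molecules of the two sides, each as the data set optimised it on its own). At this level the calculation finds the reaction more uphill than the near balance that was forecast. For the way back it gives a 60.5 kcal/mol reverse barrier in electronic energy at B3LYP-D3/TZVP in the gas phase (above the separate products, each as the data set optimised it on its own).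

That leaves the verdicts, item by item. On the height: the blind forecast of 57.0 kcal/mol for the barrier in electronic energy at B3LYP-D3/TZVP in the gas phase (above the separate reactants, each as the data set optimised it on its own) was 8.9 kcal/mol too low. On the character of the saddle point: the blind forecast that the transition state would be central holds: the saddle point is central. On the new bond to hydrogen: the blind forecast of 1.38 Å for C1-H6 at the transition state was 0.30 Å too short. On the old bond to hydrogen: the forecast of 1.40 Å for H6-C6 was 0.21 Å too long.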